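`O=[C:9]1[CH2:6][C@@H:7](c2cccc(C(F)(F)F)c2)[O:2]1>>O=[C:9]=[O:2].FC(F)(F)c1cccc([CH:7]=[CH2:6])c1`

`O=[C:9]1[CH2:6][C@H:7](c2ccncc2)[O:2]1>>O=[C:9]=[O:2].c1cc([CH:7]=[CH2:6])ccn1`

The two reactions drawn here belong to one class: read from left to right, each is a loss of carbon dioxide from a beta-lactone ([2+2] cycloreversion to an alkene).

The 3-(trifluoromethyl)phenyl member and the 4-pyridyl member share one core: a four-membered ring of three carbons and one oxygen. C9 is the carbonyl carbon, and its carbonyl oxygen stands outside the ring. C6 is a methylene carbon joined to C9 and C7. C7 carries one hydrogen, an aryl group and the ring oxygen O2, which closes the ring back to C9.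

The same thing happens to this ring in both members. C6-C9 breaks, and C7-O2 breaks. C6-C7 stays in place and rises to a double bond. O2-C9 also stays in place and rises to a double bond. The ring comes apart into two molecules, and no new bond joins atoms that started apart.

The one change between the members is the aryl group on C7, an atom that has a bond breaking. In the 3-(trifluoromethyl)phenyl member, this group is a benzene ring with a trifluoromethyl group meta to the bond to C7. In the 4-pyridyl member, it is a pyridine ring with its nitrogen para to the bond to C7. Neither the trifluoromethyl group nor the pyridine nitrogen stands on a reacting atom or next to one.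

Each member gives carbon dioxide, made up of C9, O2 and the carbonyl oxygen. The other product is an alkene: C6 and C7 form a vinyl group on the aryl ring.

Gaps of 1.0 kcal/mol or less are left uncalled; the two barriers have the same kind of zero: the reactant at its lowest located minimum; the kind of energy and the medium stay the same throughout: electronic energy, in the gas phase; each structure is the one optimised at B3LYP-D3(BJ)/def2-SVP, whatever the level of its energy.

The barriers at M06-2X/def2-TZVP are 41.1 kcal/mol for the 3-(trifluoromethyl)phenyl member and 42.8 kcal/mol for the 4-pyridyl member; between the two lies a gap of 1.7 kcal/mol, the 3-(trifluoromethyl)phenyl member being the lower.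

At ωB97M-V/def2-TZVP the calculation gives 40.4 kcal/mol for the 3-(trifluoromethyl)phenyl member and 42.0 kcal/mol for the 4-pyridyl member; between the two lies a gap of 1.6 kcal/mol, the 3-(trifluoromethyl)phenyl member being the lower.

Set against M06-2X/def2-TZVP, ωB97M-V/def2-TZVP moves the 3-(trifluoromethyl)phenyl member's barrier by -0.7 kcal/mol and the 4-pyridyl member's by -0.8 kcal/mol; the 4-pyridyl member's barrier less the 3-(trifluoromethyl)phenyl member's makes a gap of +1.7 kcal/mol before the change and of +1.6 kcal/mol after, a move of 0.1 kcal/mol.

Taking the counted pairs of the class together, 196 pairs of 106 reactions, the sizes of the moves have these medians: 0.6 kcal/mol for a barrier, 0.3 kcal/mol for a gap; for eight of ten gaps the move is 0.5 kcal/mol or less; among the 145 pairs with a called gap at M06-2X/def2-TZVP the order is the same at ωB97M-V/def2-TZVP for 139, the other way round for none and too close to call for 6; this pair is one of those counted.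

Should a further pair of this class come up, the gap at M06-2X/def2-TZVP carries over to ωB97M-V/def2-TZVP as it is, within 0.5 kcal/mol in eight cases of ten; a single barrier is another matter: its median move, 0.6 kcal/mol, is at least twice the gap's, 0.3 kcal/mol; these numbers are on the change of level alone, not on how true either level is.

Worked on this pair: a move of 0.1 kcal/mol, within the allowance of 0.5 kcal/mol; the 3-(trifluoromethyl)phenyl member has the lower barrier at M06-2X/def2-TZVP and at ωB97M-V/def2-TZVP alike: the order holds.

How often such an estimate holds was counted on some computed cases of the class; for further cases it may hold less often.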